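The forecaster could see the drawn structures, the bonds that change, the level and the medium; it could see no number of the calculation. What has to be known first is what the drawing itself offers. The step is this: `O=[N+]([O-])c1ccc([C@H:3]([CH:4]=[CH2:5])[O:2][C:7](C(Cl)(Cl)Cl)=[NH:9])cc1>>O=[N+]([O-])c1ccc(/[CH:3]=[CH:4]\[CH2:5][NH:9][C:7](C(Cl)(Cl)Cl)=[O:2])cc1`.

The step drawn here, read from left to right, is a [3,3]-sigmatropic rearrangement of an allylic imidate to an amide (the Overman type).

On the left, C3 carries the nitrophenyl ring, O2 and the vinyl group made of C4 and C5. O2 is joined to C7, which also holds the trichloromethyl group and a double bond to N9. On the right, C3 and C4 share a double bond, C5 is bonded to N9, and C7 is doubly bonded to O2. Read across the arrow, N9-C5 forms and O2-C3 breaks. In the same step C7-O2 rises to a double bond, C3-C4 rises to a double bond, N9-C7 drops to a single bond and C4-C5 drops to a single bond. Three things remain to be settled: how high the climb is, how long the two bonds are at the saddle point, and where on the path that point stands.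

The forecaster reasoned that an amide carbon-oxygen double bond would replace an imidate carbon-nitrogen double bond and that the new alkene would be conjugated with the aromatic ring. It concluded that the step should run strongly downhill and that the transition state should come early with the forming bond still long. The forecaster expected the benzylic O2-C3 bond to be considerably stretched before N9 had come close. It argued that the nitro group would dampen this benzylic stabilization without removing it. The forecaster thought that the trichloromethyl group would help O2 depart. It reasoned that the cis alkene would need the aryl group pseudoaxial in the chair, at a cost that should add to the barrier. The forecaster guessed a value for the barrier, a length for O2-C3, a length for N9-C5 and an early transition state.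

Each of these needs a number from the calculation, and energies come first. The level is ωB97M-V/def2-TZVP//B3LYP-D3(BJ)/def2-SVP in the gas phase and the energies are given in enthalpy, unless something else is named; a barrier is counted from the reactant at its lowest located minimum. For the overall change, the calculation arrives at a reaction energy in enthalpy between the separate, relaxed molecules of the two sides at ωB97M-V/def2-TZVP//B3LYP-D3(BJ)/def2-SVP in the gas phase that comes to -17.3 kcal/mol. How high is the climb on the way there? The answer is a 34.5 kcal/mol barrier in enthalpy above the reactant at its lowest located minimum at ωB97M-V/def2-TZVP//B3LYP-D3(BJ)/def2-SVP in the gas phase. The blind forecast of 28.0 kcal/mol for the barrier in enthalpy above the reactant at its lowest located minimum at ωB97M-V/def2-TZVP//B3LYP-D3(BJ)/def2-SVP in the gas phase was 6.5 kcal/mol too low.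

Now the geometry. At the saddle point the reacting atoms form a ring of six atoms, in the chair form. What happens to the bond that breaks? It starts as O2-C3 measuring 1.44 Å at the reactant end of the path, and the optimised saddle point has O2-C3 measuring 2.00 Å at the transition state. The forecast of 2.02 Å for O2-C3 was 0.02 Å too long, which counts as a hit.

And the bond that forms? Its final value is N9-C5 measuring 1.45 Å at the product end of the path, and the saddle point holds N9-C5 measuring 2.31 Å at the transition state. The forecast of 2.40 Å for N9-C5 was 0.09 Å too long, which counts as a hit.

Where on the path does that point stand? Answering this takes a measure of how far each bond has changed. Bond orders are Wiberg bond orders in the IAO basis and charges are IAO charges, at B3LYP-D3(BJ)/def2-SVP. The two bonds of the ring that are made and broken appear as O2-C3 with a bond order of 0.36 at the transition state and N9-C5 with a bond order of 0.23. The other four carry the same question: the computed structure has C7-O2 with a bond order of 1.37 and N9-C7 with a bond order of 1.60, and beside them C3-C4 with a bond order of 1.32 and C4-C5 with a bond order of 1.59.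

What do the atoms at the two bonds carry? O2 has a charge of -0.33 e on O2 at the reactant end of the path and a charge of -0.45 e on O2 at the transition state. C3 has a charge of 0.08 e on C3 at the reactant end of the path and a charge of 0.04 e on C3 at the transition state. For N9 the values are a charge of -0.48 e on N9 at the reactant end of the path and a charge of -0.45 e on N9 at the transition state, and for C5 they are a charge of -0.27 e on C5 at the reactant end of the path and a charge of -0.16 e on C5 at the transition state.

How do the two main bonds run against each other? Along the path the bonds change in one stage, and along the path N9-C5 lags behind O2-C3. In figures, O2-C3 stands at 60% of its change in bond order at the transition state, and N9-C5 stands at 23% of its change in bond order. On average the two forming and breaking bonds stand at 42% of their change in bond order. The blind forecast that the transition state would be early does not hold: the transition state is central.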